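`COC(=O)C[n:1]1[n:5][c:8](C)[o:2][c:4]1=O`

The reactant is a five-membered ring of two nitrogens, two carbons and one oxygen. N1 carries a methylene group that leads to a methyl ester, and N1 is bonded to N5 and to C4. C4 carries an exocyclic carbonyl oxygen and is bonded to O2. C8 carries a methyl group and is bonded to N5 and O2. The reaction as drawn: `COC(=O)C[n:1]1[n:5][c:8](C)[o:2][c:4]1=O>>COC(=O)C[N-:1][N+:5]#[C:8]C.O=[C:4]=[O:2]`. As drawn, from left to right, this step is a loss of carbon dioxide from a 1,3,4-oxadiazol-2(3H)-one to a nitrile imine. Two bonds break, C8-O2 and N1-C4, and no bond forms. C4 leaves with O2 and the exocyclic oxygen as carbon dioxide, and N1, N5 and C8 remain in the nitrile imine with the methyl group and the ester arm.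

From the structures one would expect the two breaking bonds to move out of step, with C8-O2 stretching first and furthest. The forecaster reasoned that C8 would take on triple-bond character toward N5 as that bond lengthened. It argued that O2 would carry the developing negative charge while still tied to N1 through C4. It judged that breaking N1-C4 first would leave an uncomfortable acylium-like carbon and a bare nitrogen anion. N1-C4 should then follow as carbon dioxide is expelled. The forecaster expected a single stage with one transition state and no intermediate. It guessed that this transition state would stand roughly midway along the path. The forecaster thought that this ring would need strong heating to split. It guessed a figure for the barrier from that.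

From here the calculation speaks. Unless something else is named, an energy here is an electronic energy at B3LYP-D3(BJ)/def2-SVP in the gas phase, and a barrier is counted from the minimum at the reactant end of the path. The bond orders are of Wiberg's kind, in the IAO basis. The pairs to watch along the path are C8 with O2 and N1 with C4: 3% into the stretch of the path in which the bonds change, the electronic energy at B3LYP-D3(BJ)/def2-SVP in the gas phase stands at 11.4 kcal/mol above the minimum at the reactant end of the path; C8-O2 is 1.51 Å long (bond order 0.94), N1-C4 is 1.39 Å long (1.09). How high does the path climb? The calculation gives a 53.3 kcal/mol barrier in electronic energy above the minimum at the reactant end of the path at B3LYP-D3(BJ)/def2-SVP in the gas phase. Beside it stands a 57.8 kcal/mol barrier in electronic energy above the minimum at the reactant end of the path at ωB97M-V/def2-TZVP//B3LYP-D3(BJ)/def2-SVP in the gas phase. The blind forecast of 38.0 kcal/mol for the barrier in electronic energy above the minimum at the reactant end of the path at B3LYP-D3(BJ)/def2-SVP in the gas phase came out 15.3 kcal/mol too low.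

Do C8-O2 and N1-C4 change together or one after the other? The blind forecast that C8-O2 would change before N1-C4 along the path holds: along the path C8-O2 changes before N1-C4. In numbers, C8-O2 is half changed at 27% of the stretch of the path in which the bonds change, and N1-C4 is half changed at 56% of that stretch. Where does the transition state lie? The transition state lies at 53% of that stretch. The blind forecast that the transition state would be central does not hold: judged by how far the bond changes have come, the transition state is late. As for the shape of the path, the forecast that the path would run in one stage holds: the path runs in one stage. For C8-O2 and N1-C4 at the transition state, 53% into the stretch of the path in which the bonds change, the electronic energy at B3LYP-D3(BJ)/def2-SVP in the gas phase stands at 53.3 kcal/mol above the minimum at the reactant end of the path; C8-O2 is 2.45 Å long (bond order 0.11), N1-C4 is 1.67 Å long (0.61). The point at 53% of that stretch is not the path's end: its energy stands 13.6 kcal/mol above the minimum at the product end of the path. The computed step carries a 39.7 kcal/mol reaction energy in electronic energy between the minima at the two ends of the path at B3LYP-D3(BJ)/def2-SVP in the gas phase.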